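One bond has to be made in `COC(=O)C[C:9]#[N+:6][CH-:1][C:3](C(F)(F)F)=[O:8]>>COC(=O)C[c:9]1[n:6][cH:1][c:3](C(F)(F)F)[o:8]1`: C9-O8, and the drawing marks none as broken. C9 carries the methylene group that leads to the ester group, and C3 carries the trifluoromethyl group. On the left, C9-N6 is drawn as a triple bond, C3-O8 as a double bond and C1-C3 as a single bond, with a positive formal charge on N6 and a negative one on C1. On the right, each of these bonds belongs to the ring and the formal charges are gone. That ring has five members, one of them nitrogen and one oxygen.

As drawn, from left to right, this step is a ring closure of a C-acyl nitrile ylide to an oxazole.

How high is the saddle point between these two structures? When one figure is quoted for that height, which kind of energy stands behind it, which level of theory and which medium? How far apart do the figures lie?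

The setting, unless another is named: electronic energy, ωB97M-V/def2-TZVP//B3LYP-D3(BJ)/def2-SVP, the gas phase, with a barrier measured from the reactant at its lowest located minimum. The step then has a barrier of 0.5 kcal/mol above the reactant at its lowest located minimum, in electronic energy at ωB97M-V/def2-TZVP//B3LYP-D3(BJ)/def2-SVP in the gas phase. With zero-point energy included, the step has a barrier of 0.3 kcal/mol above the reactant at its lowest located minimum, in electronic energy with zero-point energy at ωB97M-V/def2-TZVP//B3LYP-D3(BJ)/def2-SVP in the gas phase. Enthalpy gives a barrier of -0.3 kcal/mol above the reactant at its lowest located minimum, in enthalpy at ωB97M-V/def2-TZVP//B3LYP-D3(BJ)/def2-SVP in the gas phase. Harmonic free energy gives a barrier of 1.6 kcal/mol above the reactant at its lowest located minimum, in free energy (harmonic, 1 atm) at ωB97M-V/def2-TZVP//B3LYP-D3(BJ)/def2-SVP in the gas phase. Treating the low modes after Grimme gives a barrier of 1.1 kcal/mol above the reactant at its lowest located minimum, in free energy (low modes after Grimme, 1 atm) at ωB97M-V/def2-TZVP//B3LYP-D3(BJ)/def2-SVP in the gas phase. The standard state of a free energy for a dissolved species is the reference concentration at which that species is counted. Moving to the molar standard state, the harmonic treatment gives a barrier of 1.6 kcal/mol above the reactant at its lowest located minimum, in free energy (harmonic, 1 M) at ωB97M-V/def2-TZVP//B3LYP-D3(BJ)/def2-SVP in the gas phase. The low-mode treatment gives a barrier of 1.1 kcal/mol above the reactant at its lowest located minimum, in free energy (low modes after Grimme, 1 M) at ωB97M-V/def2-TZVP//B3LYP-D3(BJ)/def2-SVP in the gas phase.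

The next question is what the functional and basis set contribute to the figure, with the geometries held fixed. Keeping the structures of the saddle point and of the minima on both sides as B3LYP-D3(BJ)/def2-SVP gave them, the barrier in electronic energy above the reactant at its lowest located minimum in the gas phase is 1.9 kcal/mol at B3LYP-D3(BJ)/def2-SVP, 2.0 kcal/mol at M06-2X/6-311+G(d,p), 1.9 kcal/mol at PBE0-D3(BJ)/def2-TZVP, 1.5 kcal/mol at ωB97X-D/def2-SVP and 0.5 kcal/mol at ωB97M-V/def2-TZVP. Each level can also be set against the level of the geometry itself. Counted that way, going from B3LYP-D3(BJ)/def2-SVP to M06-2X/6-311+G(d,p)//B3LYP-D3(BJ)/def2-SVP, in electronic energy in the gas phase, moves the barrier, counted from the reactant at its lowest located minimum, by 0.1 kcal/mol: the two values count as about the same. Next in the comparison, going from B3LYP-D3(BJ)/def2-SVP to PBE0-D3(BJ)/def2-TZVP//B3LYP-D3(BJ)/def2-SVP, in electronic energy in the gas phase, moves the barrier, counted from the reactant at its lowest located minimum, by 0.0 kcal/mol: the two values count as about the same. The third comparison completes the set: going from B3LYP-D3(BJ)/def2-SVP to ωB97X-D/def2-SVP//B3LYP-D3(BJ)/def2-SVP, in electronic energy in the gas phase, moves the barrier, counted from the reactant at its lowest located minimum, by 0.4 kcal/mol: the two values count as about the same.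

Two solvents, each in two continuum models, come last. In the first case, the barrier, counted from the reactant at its lowest located minimum, moves by 0.3 kcal/mol on the way from the gas phase into a conductor-like polarizable continuum model of acetonitrile, at B3LYP-D3(BJ)/def2-SVP, in electronic energy: the two values count as about the same. In the second, the barrier, counted from the reactant at its lowest located minimum, moves by 0.3 kcal/mol on the way from the gas phase into the SMD (solvation model based on density) continuum model of acetonitrile, at B3LYP-D3(BJ)/def2-SVP, in electronic energy: the two values count as about the same. In the third, the barrier, counted from the reactant at its lowest located minimum, moves by 0.1 kcal/mol on the way from the gas phase into a conductor-like polarizable continuum model of toluene, at B3LYP-D3(BJ)/def2-SVP, in electronic energy: the two values count as about the same. In the fourth, the barrier, counted from the reactant at its lowest located minimum, moves by 0.5 kcal/mol on the way from the gas phase into the SMD (solvation model based on density) continuum model of toluene, at B3LYP-D3(BJ)/def2-SVP, in electronic energy: the two values count as about the same.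

The step closes with a -39.4 kcal/mol reaction energy between the minima at the two ends of the path, in electronic energy at B3LYP-D3(BJ)/def2-SVP in the gas phase. The path ends with a -48.6 kcal/mol reaction energy between the minima at the two ends of the path, in electronic energy at ωB97M-V/def2-TZVP//B3LYP-D3(BJ)/def2-SVP in the gas phase.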